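In `C=CC[N:5]=[N+:6]=[N-:8].C/[CH:1]=[CH:3]/[N+](=O)[O-]>>C=CC[N:5]1[N:6]=[N:8][C@@H:1](C)[C@@H:3]1[N+](=O)[O-]`, an allyl group sits on N5 of the azide and N8 is its free terminal nitrogen, while on the alkene C3 bears the nitro group and C1 bears the methyl group. As drawn, from left to right, this step is a 1,3-dipolar cycloaddition of an azide to an alkene. N5-C3 and N8-C1 form as new bonds, and C3-C1 and N5-N6 each drop to a single bond. The product holds a five-membered ring.

From the structures one would expect an alkyl azide to be only a modest dipole. The forecaster reasoned that the nitro group should lower the acceptor level of the alkene and make the interaction with the azide favourable. It reasoned that the methyl group on C1 should add a small cost. The barrier should therefore lie somewhat below that of an unactivated alkene. The forecaster reasoned that turning the alkene pi bond and the cumulated azide into two new ring bonds should release a good deal of energy. The forecaster expected the lost delocalisation of the azide to temper that gain.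

For the numbers that answer these questions, the level is ωB97M-V/def2-TZVP//B3LYP-D3(BJ)/def2-SVP in the gas phase, the energies are given in electronic energy and a barrier is counted from the separated molecules, unless something else is named. The calculation gives a barrier that comes to 19.1 kcal/mol above the separated molecules, in electronic energy at ωB97M-V/def2-TZVP//B3LYP-D3(BJ)/def2-SVP in the gas phase. On the height of this saddle point, the blind forecast of 21.0 kcal/mol for the barrier in electronic energy above the separated molecules at ωB97M-V/def2-TZVP//B3LYP-D3(BJ)/def2-SVP in the gas phase turned out 1.9 kcal/mol too high, which counts as a hit.

The same saddle point carries other numbers in other kinds of energy. Zero-point energy comes in with a barrier that comes to 20.3 kcal/mol above the separated molecules, in electronic energy with zero-point energy at ωB97M-V/def2-TZVP//B3LYP-D3(BJ)/def2-SVP in the gas phase. Enthalpy is the next kind, with a barrier that comes to 19.6 kcal/mol above the separated molecules, in enthalpy at ωB97M-V/def2-TZVP//B3LYP-D3(BJ)/def2-SVP in the gas phase. Passing to free energy, the calculation reaches a barrier that comes to 34.0 kcal/mol above the separated molecules, in free energy (harmonic, 1 atm) at ωB97M-V/def2-TZVP//B3LYP-D3(BJ)/def2-SVP in the gas phase. A separate treatment of the soft vibrations leads to a barrier that comes to 34.3 kcal/mol above the separated molecules, in free energy (low modes after Grimme, 1 atm) at ωB97M-V/def2-TZVP//B3LYP-D3(BJ)/def2-SVP in the gas phase.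

The standard state of a free energy for dissolved molecules is the reference concentration of each species, stated as a molarity. On that footing, the saddle point stands at a barrier that comes to 32.1 kcal/mol above the separated molecules, in free energy (harmonic, 1 M) at ωB97M-V/def2-TZVP//B3LYP-D3(BJ)/def2-SVP in the gas phase. The soft vibrations, treated as before, bring a barrier that comes to 32.4 kcal/mol above the separated molecules, in free energy (low modes after Grimme, 1 M) at ωB97M-V/def2-TZVP//B3LYP-D3(BJ)/def2-SVP in the gas phase.

The path then runs on to the ring product. The step has a reaction energy of -26.2 kcal/mol between the minima at the two ends of the path, in electronic energy at ωB97M-V/def2-TZVP//B3LYP-D3(BJ)/def2-SVP in the gas phase. The path shows a reaction energy of -21.2 kcal/mol between the minima at the two ends of the path, in electronic energy at B3LYP-D3(BJ)/def2-SVP in the gas phase. The calculation finds a reaction energy of -33.5 kcal/mol between the separate, relaxed molecules of the two sides, in electronic energy at ωB97M-V/def2-TZVP//B3LYP-D3(BJ)/def2-SVP in the gas phase. The blind forecast of -31.0 kcal/mol for the reaction energy in electronic energy between the separate, relaxed molecules of the two sides at ωB97M-V/def2-TZVP//B3LYP-D3(BJ)/def2-SVP in the gas phase turned out 2.5 kcal/mol too high.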